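Student: When somebody quotes "the barrier" of this rearrangement, which number is meant?

Begin with the bonds. In `C1COC([C@@H:9]([CH2:7][CH:1]=[CH2:8])[CH:4]=[CH2:5])O1` the bond C7-C9 breaks, and C8-C5 forms between the two terminal methylene carbons. Around them the double bonds shift. C8-C1 drops to a single bond and C1-C7 rises to a double bond. On the other side, C4-C5 drops to a single bond and C9-C4 rises to a double bond. C9 bears the ring with two oxygen atoms, a ring of five atoms as drawn, and that ring passes through unchanged. The product is `C1COC(/[CH:9]=[CH:4]/[CH2:5][CH2:8][CH:1]=[CH2:7])O1`, in which the new double bond stands next to that ring.

Count the atoms that take part: C1, C7, C9, C4, C5 and C8. At the transition state these reacting atoms form a ring of six atoms, and its shape is a chair.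

So there is one saddle point and one set of bond changes. How high does that saddle point stand above the starting material? And does the height stay put when the same geometries are handed to another method?

A height means something only once its convention is fixed: what follows is electronic energy at ωB97M-V/def2-TZVP on geometries from B3LYP-D3(BJ)/def2-SVP in the gas phase wherever nothing else is named, with each barrier counted from the reactant at its lowest located minimum. On those terms the calculation finds a 38.2 kcal/mol barrier in electronic energy above the reactant at its lowest located minimum at ωB97M-V/def2-TZVP//B3LYP-D3(BJ)/def2-SVP in the gas phase.

Now keep every structure as it is and change only the method that evaluates the energy. Set side by side, the barrier in electronic energy above the reactant at its lowest located minimum in the gas phase, always with the saddle point and the minima on both sides as optimised at B3LYP-D3(BJ)/def2-SVP, comes to 32.3 kcal/mol at B3LYP-D3(BJ)/def2-SVP, 32.1 kcal/mol at B3LYP-D3(BJ)/def2-TZVP, 35.2 kcal/mol at M06-2X/6-31G(d) and 38.2 kcal/mol at ωB97M-V/def2-TZVP.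

Each of these can also be read as a step away from the method that produced the geometries. With the basis set exchanged, going from B3LYP-D3(BJ)/def2-SVP to B3LYP-D3(BJ)/def2-TZVP//B3LYP-D3(BJ)/def2-SVP, in electronic energy in the gas phase, moves the barrier, counted from the reactant at its lowest located minimum, by 0.2 kcal/mol, which counts as about the same. With the functional exchanged, going from B3LYP-D3(BJ)/def2-SVP to M06-2X/6-31G(d)//B3LYP-D3(BJ)/def2-SVP, in electronic energy in the gas phase, raises the barrier, counted from the reactant at its lowest located minimum, by 2.9 kcal/mol.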